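`CO[C:6]([C:5](C)=[CH2:2])=[CH2:3].[CH2:7]=[O:1]>>CO[C:6]1=[C:5](C)[CH2:2][O:1][CH2:7][CH2:3]1`

`C[C:5](=[CH2:2])[C:6](F)=[CH2:3].[CH2:7]=[O:1]>>C[C:5]1=[C:6](F)[CH2:3][CH2:7][O:1][CH2:2]1`

Read from left to right, both reactions drawn here are of one class: each is a hetero-Diels-Alder reaction of a diene with a heterodienophile.

The methoxy member and the fluoro member share one frame: formaldehyde, with carbon C7 and oxygen O1, meets a diene whose four carbons run C2, C5, C6, C3, and whose C5 carries a methyl group. In both, two bonds form: C3-C7 and C2-O1. C7-O1 drops to a single bond, as do C3-C6 and C5-C2, while C6-C5 rises to a double bond. The one group that is changed sits on C6: a methoxy group in the methoxy member, a fluorine atom in the fluoro member. C6 forms no new bond itself; its neighbour C3 does. Each product is a six-membered ring holding one oxygen atom, with a ring double bond that bears the methyl group on one carbon and the varied group on the other.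

At 1.0 kcal/mol or less a gap counts as too close to call; one set of geometries, from the gas phase, serves both media; for either member a barrier is the height above the separated molecules; the barriers are told in electronic energy, all of them at B3LYP-D3(BJ)/def2-SVP. The methoxy member comes to a barrier of 15.3 kcal/mol in the gas phase, the fluoro member to one of 16.6 kcal/mol; the methoxy member's is the lower by 1.3 kcal/mol. In a conductor-like polarizable continuum model of acetonitrile, the methoxy member has a barrier of 13.9 kcal/mol and the fluoro member one of 17.0 kcal/mol; the methoxy member's is the lower by 3.1 kcal/mol. From the gas phase to the conductor-like model of acetonitrile the methoxy member's barrier moves by -1.4 kcal/mol and the fluoro member's by +0.4 kcal/mol; the fluoro member's barrier less the methoxy member's makes a gap of +1.3 kcal/mol before the change and of +3.1 kcal/mol after, a move of 1.8 kcal/mol. Among 501 counted pairs that 513 reactions of the class form, a barrier's move has a median size of 0.9 kcal/mol, a gap's move one of 0.6 kcal/mol, and eight of ten gaps move by no more than 1.3 kcal/mol; 350 of the pairs have a gap that is called in the gas phase: in the conductor-like model of acetonitrile the order is kept in 322 of these, turned round in none and too close to call in 28; this pair is one of those counted. When a further pair of the class is taken up, carry the gap over from the gas phase to the conductor-like model of acetonitrile unchanged and allow 1.3 kcal/mol, which covers eight cases of ten; the barriers themselves move somewhat further: 0.9 kcal/mol in the median against 0.6 kcal/mol, less than twice as far; the 1.3 kcal/mol comes from the spread of the gaps' moves and holds nothing of the error of the continuum model. For this pair the gap's move is 1.8 kcal/mol: beyond the 1.3 kcal/mol of eight in ten; the pair's order holds: the methoxy member has the lower barrier in the gas phase and in the conductor-like model of acetonitrile.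

How often such an estimate holds was counted on some computed cases of the class; for further cases it may hold less often.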